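`O=C(C(F)(F)F)[C:7]1=[CH:6][CH2:9]S[CH2:4]1`

Notes to self, structures first. The five-membered ring holds sulfur, C4, C7, C6 and C9. C7 carries the trifluoroacetyl group and is double-bonded to C6. C4 is joined to C7 and to sulfur, and it bears H4. C9 is joined to C6 and to sulfur, and it bears H9. The step as drawn: `O=C(C(F)(F)F)[C:7]1=[CH:6][CH2:9]S[CH2:4]1>>O=C(C(F)(F)F)[c:7]1[cH:6][cH:9]s[cH:4]1.[H][H]`.

The step drawn here, read from left to right, is a loss of dihydrogen from a five-membered ring (a 1,4-elimination across the ring). H9-C9 and C4-H4 break, and H9-H4 forms.

From the structures the forecaster reasoned that the electrons would shift in one cyclic array, so that a single transition state should suffice. The forecaster pictured one stage and no discrete intermediate. The barrier should come from stretching two carbon-hydrogen bonds before H9-H4 could pay for them. The transition state should stand midway between the two ends. The forecaster mistakenly argued that the trifluoroacetyl group on C7 would make C4-H4 the more acidic bond; the more acidic one is in fact H9-C9, at the enone's γ position. Sulfur was thought to stabilise positive charge on C9, so H9 should act like a hydride. On that mistaken premise about acidity, H4 would be proton-like and should move first, and C4-H4 should therefore change before H9-C9.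

Now the calculation. The setting, unless another is named: electronic energy, B3LYP-D3(BJ)/def2-SVP, the gas phase, with a barrier measured from the minimum at the reactant end of the path. For the bonds, charges are IAO charges and bond orders are Wiberg bond orders in the IAO basis.

Where does the transition state lie? The transition state lies at 37% of the stretch of the path in which the bonds change. Watch H9-H4, H9-C9 and C4-H4 there: at 37% of the stretch of the path in which the bonds change, the electronic energy at B3LYP-D3(BJ)/def2-SVP in the gas phase is 59.5 kcal/mol above the minimum at the reactant end of the path, with H9-H4 at 1.03 Å (bond order 0.44), H9-C9 at 1.55 Å (0.43), C4-H4 at 1.52 Å (0.46). The blind forecast that the transition state would be central holds: at the transition state the three forming and breaking bonds stand, on average, at 50% of their change in bond order; under 40% counts as early and over 60% as late, so it is central; the per cent of the stretch measures something else, the place on the way.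

The climb comes out as a 62.6 kcal/mol barrier at ωB97M-V/def2-TZVP//B3LYP-D3(BJ)/def2-SVP in the gas phase, in electronic energy, above the minimum at the reactant end of the path, beside a 59.5 kcal/mol barrier at B3LYP-D3(BJ)/def2-SVP in the gas phase, in electronic energy, above the minimum at the reactant end of the path. On the height of that climb, the blind forecast of 42.0 kcal/mol for the barrier in electronic energy above the minimum at the reactant end of the path at B3LYP-D3(BJ)/def2-SVP in the gas phase lies 17.5 kcal/mol under the calculated value.

Do H9-C9 and C4-H4 go one after the other, or in one go? The blind forecast that C4-H4 would change before H9-C9 along the path does not hold: along the path H9-C9 and C4-H4 change together. At the transition state, H9-C9 and C4-H4 are about equally far along. As for the shape of the path, the blind forecast that the path would run in one stage holds: along the path the bonds change in one stage.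

Next look at H9-H4, C4-H4 and H9-C9 at a second point: at 77% of the stretch of the path in which the bonds change, the electronic energy at B3LYP-D3(BJ)/def2-SVP in the gas phase is 43.9 kcal/mol above the minimum at the reactant end of the path, with H9-H4 at 0.78 Å (bond order 0.87), H9-C9 at 1.96 Å (0.09), C4-H4 at 1.92 Å (0.09). At 77% of that stretch the path is not yet at its end: the energy there lies 30.1 kcal/mol above the minimum at the product end of the path. The calculation gives a 13.8 kcal/mol reaction energy at B3LYP-D3(BJ)/def2-SVP in the gas phase, in electronic energy, between the minima at the two ends of the path.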